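`C[C:2]1=[C:6](c2ccccc2)[C@@H:4]2CC[C@H:3]1[C:7]2=[O:8]>>C[C:2]1=[CH:3]CC[CH:4]=[C:6]1c1ccccc1.[C-:7]#[O+:8]`

`C[C:2]1=[C:6](C(F)(F)F)[C@H:4]2CC[C@@H:3]1[C:7]2=[O:8]>>C[C:2]1=[CH:3]CC[CH:4]=[C:6]1C(F)(F)F.[C-:7]#[O+:8]`

As drawn, from left to right, either reaction is a cheletropic loss of carbon monoxide from a cyclic ketone to a diene.

The two reactants differ at a single position: C6 carries a phenyl group in the phenyl member and a trifluoromethyl group in the trifluoromethyl member. Each reactant is a bicyclic ketone, a six-membered carbon ring spanned by a one-carbon carbonyl bridge. The bridgehead atoms are C3 and C4, and the carbonyl carbon C7, which bears O8, is bonded to each of them. One further bridge between C3 and C4 consists of two methylene groups. The other consists of C2 and C6, joined by a double bond, with C2 bonded to C3 and bearing a methyl group, and C6 bonded to C4. In both reactions two bonds break, C4-C7 and C3-C7, and C7 leaves with O8 as a separate molecule. C6-C2 drops to a single bond, while C4-C6 and C2-C3 each rise to a double bond. C7-O8 is drawn as a double bond in the ketone and as a triple bond in carbon monoxide. The varied group stands on C6, next to C4, an atom that loses a bond; C6 itself is at neither end of a breaking bond. The products are carbon monoxide and a cyclic diene with the methyl group on C2 and the varied group on C6.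

The zero of both barriers is the reactant at its lowest located minimum; the level and the medium stay the same throughout: B3LYP-D3(BJ)/def2-SVP, in the gas phase; one set of geometries, from B3LYP-D3(BJ)/def2-SVP, serves both kinds of energy, and the harmonic frequencies come from there too; two barriers that lie 1.0 kcal/mol or less apart count as too close to call; a free energy here means 298.15 K and an ideal gas at 1 atm for every molecule.

In electronic energy one finds a barrier of 36.6 kcal/mol for the phenyl member and of 35.4 kcal/mol for the trifluoromethyl member: the trifluoromethyl member has the lower barrier, by 1.2 kcal/mol.

The phenyl member comes to a barrier of 33.2 kcal/mol in free energy, the trifluoromethyl member to one of 32.4 kcal/mol; at 0.8 kcal/mol apart the two are too close to call.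

Between electronic energy and free energy the two barriers move by -3.4 kcal/mol (the phenyl member) and -3.0 kcal/mol (the trifluoromethyl member); the gap, the trifluoromethyl member's barrier less the phenyl member's, goes from -1.2 kcal/mol to -0.8 kcal/mol: a move of 0.4 kcal/mol.

For the 320 pairs counted in this class, which 264 reactions make up, the median size of a barrier's move is 3.0 kcal/mol, that of a gap's move 0.3 kcal/mol; 0.8 kcal/mol or less is the move of eight gaps in ten; the order that is called in electronic energy, in 131 pairs, stands in free energy in 111, is turned round in none and is too close to call in 20; this pair is among those counted.

As for a further pair of this class, take the gap in electronic energy as the estimate of the gap in free energy, usually to within 0.8 kcal/mol; the barriers themselves move at least twice as far: 3.0 kcal/mol in the median against 0.3 kcal/mol; these numbers are on the change of the kind of energy alone, not on how true the harmonic treatment is.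

This pair's own move of the gap, 0.4 kcal/mol, lies within the 0.8 kcal/mol that covers eight cases of ten; and the order that is called in electronic energy cannot be called in free energy.

How often such an estimate holds was counted on some computed cases of the class; for further cases it may hold less often.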